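What exactly changes, bond by bond, when this ring gives up carbon monoxide?

Start with what sits on the atoms of the reactant, `C[C:1]1=[C:10](c2cc(F)cc(F)c2)[O:5][C:7](=[O:6])[C:8]1=[O:2]`. C1 carries a methyl group. C10 carries a phenyl ring with a fluorine atom on each of its two meta positions, and it is also bonded to the ring oxygen O5. C1 and C10 are joined by the one carbon-carbon double bond of the five-membered ring, whose atoms run C1, C10, O5, C7, C8 and back to C1. C7 and C8 are neighbours, and each is a carbonyl carbon: O6 sits on C7 and O2 sits on C8. Neither of these two carbons bears a further group outside the ring.

Here is the whole reaction as drawn: `C[C:1]1=[C:10](c2cc(F)cc(F)c2)[O:5][C:7](=[O:6])[C:8]1=[O:2]>>C[C:1]([C:10](c1cc(F)cc(F)c1)=[O:5])=[C:8]=[O:2].[C-:7]#[O+:6]`.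

The step drawn here, read from left to right, is a loss of carbon monoxide from a furan-2,3-dione to an alpha-oxoketene.

Take C7 and O6 to begin with. C7 is held in the ring by two bonds, O5-C7 and C7-C8, and both break. No new link between two separate atoms forms in this step. C7-O6 rises to a triple bond, and these two atoms stand apart as carbon monoxide, `[C-:7]#[O+:6]`, drawn with a negative charge on C7 and a positive charge on O6. With the ring open, O5 is bonded to C10 alone, and O5-C10 rises to a double bond. C1-C10 drops to a single bond. C8-C1 rises to a double bond. The organic product, `C[C:1](=[C:8]=[O:2])[C:10](=[O:5])c1cc(F)cc(F)c1`, is open-chain apart from the phenyl ring: C8 now bears two double bonds, to C1 and to O2, and C1 bears the methyl group and the carbonyl carbon C10.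

Counted from the reactant at its lowest located minimum; in this class one molecule passes through the saddle point; all at B3LYP-D3(BJ)/def2-SVP in the gas phase, the geometries and harmonic frequencies too. The energy that vibrations keep at absolute zero, the zero-point energy, differs between starting point and saddle point: that difference is added. This reaction's barrier: 35.1 kcal/mol in electronic energy, 32.2 kcal/mol with zero-point energy; the correction is -2.9 kcal/mol. 313 reactions of the class are counted: their median correction is -2.8 kcal/mol, and four of five run from -3.0 kcal/mol to -2.5 kcal/mol. Among these reactions a correction of -2.8 kcal/mol brought the electronic barrier to the one with zero-point energy, within a margin of 0.3 kcal/mol, in at least four cases in five. What the median correction gives here, 32.3 kcal/mol, misses the computed 32.2 kcal/mol by 0.1 kcal/mol: inside the margin.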